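`c1ccc(C[C@@H:4]([O:3][CH:5]=[CH2:7])[CH:6]=[CH2:9])cc1`

A benzyl group, one hydrogen, the ether oxygen O3 and the alkene carbon C6 sit on C4 of the reactant `c1ccc(C[C@@H:4]([O:3][CH:5]=[CH2:7])[CH:6]=[CH2:9])cc1`, and the product of the step is `c1ccc(C/[CH:4]=[CH:6]\[CH2:9][CH2:7][CH:5]=[O:3])cc1`. As drawn, from left to right, this step is a Claisen-type [3,3]-sigmatropic rearrangement of an allyl vinyl or allyl aryl ether, sulfide or amine. The second carbon on O3 is C5, which bears one hydrogen and a double bond to the methylene end C7. C6 bears one hydrogen and a double bond to the methylene end C9. With four different groups, C4 is a stereocentre as drawn. The product is an open-chain aldehyde: C5 bears O3 as its carbonyl oxygen, and a chain of two methylene carbons, C7 and C9, links C5 to C6. The new bond on the product side is C7-C9, between the two methylene ends, and O3-C4 is gone. C5-O3 rises to a double bond and C4-C6 rises to a double bond, while C7-C5 drops to a single bond and C6-C9 drops to a single bond. In the product, C4 bears the benzyl group and one hydrogen and is no stereocentre; the C4-C6 double bond is drawn cis, with the benzyl group and C9 on the same side. Reaction energies are differences between the reactant and the product, each at its lowest located minimum; all energies are electronic energies in the gas phase; only the level of the energy changes: the geometries are those of B3LYP-D3(BJ)/def2-SVP. At M06-2X/def2-TZVP this step's reaction energy is -15.6 kcal/mol; at ωB97M-V/def2-TZVP it is -17.3 kcal/mol; that is a shift of -1.7 kcal/mol. For this class (2,197 counted steps), the median shift is -2.6 kcal/mol, with eight of ten between -3.4 kcal/mol and -1.4 kcal/mol; this step is among those counted and lies inside that span. As to a further step of the class, take 2.6 kcal/mol off its reaction energy at M06-2X/def2-TZVP to estimate the one at ωB97M-V/def2-TZVP, give or take 1.2 kcal/mol, as far as that span reaches from the median; it is the shift's spread that the margin measures: how near either level comes to the true value is another matter. Worked on this step, -15.6 kcal/mol less 2.6 kcal/mol makes -18.2 kcal/mol; the value computed at ωB97M-V/def2-TZVP is -17.3 kcal/mol, a gap of 0.9 kcal/mol, inside the margin.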